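Which groups sit on or next to the reacting atoms in `F[C:5](=[CH2:3])[CH:4]=[O:2].CCO[CH:9]=[CH2:7]>>CCO[C@H:9]1[O:2][CH:4]=[C:5](F)[CH2:3][CH2:7]1`? The step drawn here, read from left to right, is a hetero-Diels-Alder reaction of a heterodiene with an alkene.

The heterodiene is `F[C:5](=[CH2:3])[CH:4]=[O:2]`. Its four reacting atoms run C3, C5, C4, O2: the methylene end C3 is doubly bonded to C5, C5 is singly bonded to the aldehyde carbon C4, and C4 is doubly bonded to the oxygen O2. Fluorine sits on C5, an inner atom of this chain, and C4 carries one hydrogen. The alkene is `CCO[CH:9]=[CH2:7]`. Its double bond joins the methylene end C7 to C9, and C9 bears one hydrogen and the ethoxy group, attached through its oxygen.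

Which bonds form, and between which atoms? Two bonds form and none breaks. C3-C7 joins the methylene ends of the two molecules, and O2-C9 joins the aldehyde oxygen to the carbon that bears the ethoxy group. At the saddle point the reacting atoms form a ring of six atoms, and the transition state is exo.

Which bonds change their order? C3-C5, C4-O2 and C7-C9 each drop to a single bond, and C5-C4 rises to a double bond.

What is new in the product? `CCO[C@@H:9]1[CH2:7][CH2:3][C:5](F)=[CH:4][O:2]1` holds a new six-membered ring with O2 as its one oxygen. C9 now bears both O2 and the ethoxy group and is a stereocentre as drawn, and the fluorine sits on the new double bond.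

Barriers from the separated molecules, in electronic energy, in the gas phase, on geometries optimised at B3LYP-D3(BJ)/def2-SVP. At B3LYP-D3(BJ)/def2-SVP this step's barrier is 12.2 kcal/mol, at B3LYP-D3(BJ)/def2-TZVP 15.6 kcal/mol: a move by +3.4 kcal/mol. For that change the class's median is +3.8 kcal/mol over 153 steps computed alike; eight of ten lie between +3.0 kcal/mol and +4.5 kcal/mol; this step lies inside that span. What to allow for on a next step of this class computed alike: 0.8 kcal/mol around the barrier at B3LYP-D3(BJ)/def2-SVP with the class's median added, as in eight of ten or more of these steps. For this step the sum is 16.0 kcal/mol and the barrier at B3LYP-D3(BJ)/def2-TZVP 15.6 kcal/mol: 0.4 kcal/mol apart, within the allowance; without the median added the miss is 3.4 kcal/mol; this step is one of the 153 steps counted.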